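Where along its path does the saddle point of this step lie, and how does it stand among other steps of its class?

Let us begin at the reactant end of the path, before any bond has started to change, with the reaction as drawn: `C[CH:3]=[C:2]=O.CC(C)OC[CH:4]=[O:6]>>CC(C)OC[C@H:4]1[C@H:3](C)[C:2](=O)[O:6]1`. As drawn, from left to right, this step is a [2+2] cycloaddition of a ketene with a carbonyl compound to a beta-lactone.

At this end there are two separate molecules. The ketene is `C[CH:3]=[C:2]=O`. Its central carbon, C2, carries a doubly bonded oxygen that stays a carbonyl oxygen in the product as drawn, and C2 is joined by a second double bond to C3. C3 carries a methyl group and one hydrogen.

The partner is `CC(C)OC[CH:4]=[O:6]`, an aldehyde. Its carbonyl carbon is C4 and its carbonyl oxygen is O6. C4 carries one hydrogen and a methylene group. That methylene group is joined to an ether oxygen, and the ether oxygen to an isopropyl group, so the ether oxygen stands one carbon away from C4.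

Now read across to the product, `CC(C)OC[C@H:4]1[C@H:3](C)[C:2](=O)[O:6]1`. Two new bonds appear in it. C3-C4 forms, linking the ketene carbon that bears the methyl group to the aldehyde carbon. C2-O6 forms, linking the central carbon of the ketene to the aldehyde oxygen. No bond breaks in this step. Two double bonds change instead: C3-C2 drops to a single bond, and C4-O6 drops to a single bond.

The product as drawn holds a four-membered ring. Walking round it from C2, one meets C3, then C4, then O6, and then C2 again. C2 keeps its doubly bonded oxygen outside the ring. C3 still carries its methyl group and its hydrogen, and C4 still carries its hydrogen and the side chain with the ether oxygen. Each of C3 and C4 is a stereocentre as drawn, with four different substituents.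

Those are the two ends of the path. What is left to ask is how far the two forming bonds have come at the saddle point, and where that places this step among its class.

How far a bond has come means the share that it has made of its change in Wiberg bond order between the path's two ends; energies are electronic, at B3LYP-D3(BJ)/def2-SVP, in the gas phase, counted from the complex of the two partners. This step's barrier is 24.6 kcal/mol and its reaction energy -29.0 kcal/mol. The saddle point has C3-C4 at 2.40 Å (bond order 0.30) and C2-O6 at 1.71 Å (bond order 0.50). 39%: so far, on the mean, the two forming bonds have come at the saddle point; over 342 steps of the class, computed alike, the median is 34%, and the middle eight tenths run from 29% to 41%: this step lies inside that span. These steps split at their median reaction energy, -30.7 kcal/mol: the more downhill half has its saddle points at a median of 32%, the other half at 36%: in this class the two halves do not part clearly; this step is of the less downhill half. The 87 classes computed alike, cut in three by their median reaction energies: in the most downhill third (-107.9 kcal/mol to -31.5 kcal/mol) the classes' saddle points lie at a median of 27%, in the middle third at 39%, in the third at the uphill end (-9.5 kcal/mol to +39.7 kcal/mol) at 51%; this step's class, at -30.7 kcal/mol, is of the middle third; for related steps textbooks know this direction, the more downhill the earlier the saddle point, as the Hammond postulate.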